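In `C#[C:6][C:5](=O)[NH:8][C:2](C)=O>>C#[C:6][C:2](C)=O.O=[C:5]=[NH:8]`, C2-C6 forms, while C5-C6 and N8-C2 break. N8-C5 rises to a double bond. Read from the drawn structures, the carbon C2, with its methyl group and its oxygen, parts from the nitrogen N8 and joins C6, the alkyne carbon that starts out attached to the carbonyl carbon C5. C5 and N8 stay bonded to each other and leave as `N=C=O`, and the remaining fragment is `C#CC(C)=O`.

At the saddle point the reacting atoms form a ring of four atoms: C2, C5, C6 and N8. This saddle point and the minima on both sides were optimised at B3LYP-D3(BJ)/def2-SVP, and each other level here is a single point on those geometries. Two questions are open. How high is the barrier at the level of the geometry itself? And how far does the number differ when other levels are applied to the same structures?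

Take the first question. Unless something else is named, an energy here is an electronic energy at B3LYP-D3(BJ)/def2-SVP in the gas phase, and a barrier is counted from the minimum at the reactant end of the path. On that footing the step carries a 68.1 kcal/mol barrier in electronic energy above the minimum at the reactant end of the path at B3LYP-D3(BJ)/def2-SVP in the gas phase. Beside the barrier stands a reaction energy of 11.7 kcal/mol in electronic energy between the minima at the two ends of the path at B3LYP-D3(BJ)/def2-SVP in the gas phase.

What comes out of B3LYP/def2-SVP on these structures? On those geometries the calculation gives a 68.7 kcal/mol barrier in electronic energy above the minimum at the reactant end of the path at B3LYP/def2-SVP//B3LYP-D3(BJ)/def2-SVP in the gas phase. For the two ends of the path it gives a reaction energy of 10.4 kcal/mol in electronic energy between the minima at the two ends of the path at B3LYP/def2-SVP//B3LYP-D3(BJ)/def2-SVP in the gas phase. Set against B3LYP-D3(BJ)/def2-SVP, B3LYP/def2-SVP//B3LYP-D3(BJ)/def2-SVP moves the barrier, counted from the minimum at the reactant end of the path, by 0.6 kcal/mol, which counts as about the same, both in electronic energy in the gas phase.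

The remaining level replaces both the functional and the basis set. What does ωB97M-V/def2-TZVP give for this saddle point? The calculation arrives at a 71.6 kcal/mol barrier in electronic energy above the minimum at the reactant end of the path at ωB97M-V/def2-TZVP//B3LYP-D3(BJ)/def2-SVP in the gas phase. For the ends of the path there is a reaction energy of 10.8 kcal/mol in electronic energy between the minima at the two ends of the path at ωB97M-V/def2-TZVP//B3LYP-D3(BJ)/def2-SVP in the gas phase. Set against B3LYP-D3(BJ)/def2-SVP, ωB97M-V/def2-TZVP//B3LYP-D3(BJ)/def2-SVP raises the barrier, counted from the minimum at the reactant end of the path, by 3.5 kcal/mol, both in electronic energy in the gas phase.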